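Start from the drawing. `C=C/[CH:1]=[N+:4](/C)[O-:6]` has a vinyl group on C1, a methyl group on N4 and a formally negative O6 bonded to the formally positive N4. Its reacting ends are C1 and O6, with N4 as the middle atom of the dipole. `C/[CH:9]=[N:3]/C` has a methyl group on C9 and a methyl group on N3, and C9 and N3 are the two imine atoms that can take up those ends. Two bonds form on every route, and each product is a five-membered ring. Also on every route, C1-N4 and N3-C9 each drop to a single bond.

The fork is in the pairing. One pairing joins C1 to N3 and O6 to C9: `C=C/[CH:1]=[N+:4](/C)[O-:6].C/[CH:9]=[N:3]/C>>C=C[C@@H:1]1[N:4](C)[O:6][C@@H:9](C)[N:3]1C`. That is path 3, endo, and path 4 makes the same bonds, exo, ending at `C=C[C@@H:1]1[N:4](C)[O:6][C@H:9](C)[N:3]1C`. The other pairing joins C1 to C9 and O6 to N3: `C=C/[CH:1]=[N+:4](/C)[O-:6].C/[CH:9]=[N:3]/C>>C=C[C@H:1]1[N:4](C)[O:6][N:3](C)[C@H:9]1C`. That is path 2, exo, and path 1 makes the same bonds, endo. For path 2 and for path 1 alike: this way round is one of two ways in which these two partners could add; calculation alone does not settle which way such partners take in an experiment. Open questions for myself: which pairing carries the lower barrier, what separates endo from exo inside a pairing, and which atoms differ in charge at the transition states?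

Note to self on terms: charges are IAO charges and bond orders are Wiberg bond orders in the IAO basis, at B3LYP-D3(BJ)/def2-SVP. Now the four saddle points in turn, each with its ring of five reacting atoms. The optimised structure for the endo route of the C1-N3 pairing has C1-N3 at 2.15 Å and O6-C9 at 1.86 Å at the transition state of path 3. Turning to the other pairing, the exo route shows C1-C9 at 1.91 Å and O6-N3 at 2.10 Å at the transition state of path 2, and at the transition state of path 2, O6-N3 is less advanced than C1-C9. The endo route of that pairing comes to C1-C9 at 1.89 Å and O6-N3 at 2.08 Å at the transition state of path 1, and C1-C9 is further along than O6-N3 at the transition state of path 1. Back on the C1-N3 pairing, the exo route has C1-N3 at 1.94 Å and O6-C9 at 2.03 Å at the transition state of path 4. Where do they sit along the path? The transition state is central in all four paths.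

Now to the heights: energies are given in electronic energy at ωB97M-V/def2-TZVP//B3LYP-D3(BJ)/def2-SVP in the gas phase, unless something else is named, and a barrier is counted from the separated molecules. How high are the four barriers? As computed, in rising order of the barrier in electronic energy above the separated molecules at ωB97M-V/def2-TZVP//B3LYP-D3(BJ)/def2-SVP in the gas phase: path 4, 15.6 kcal/mol; path 3, 20.8 kcal/mol; path 1, 29.2 kcal/mol; path 2, 33.5 kcal/mol. Inside the C1-N3 pairing, path 4 is favoured over path 3, of the paths computed, and the barrier in electronic energy above the separated molecules at ωB97M-V/def2-TZVP//B3LYP-D3(BJ)/def2-SVP in the gas phase of path 4 lies 5.2 kcal/mol below that of path 3. Across the two pairings, the barrier in electronic energy above the separated molecules at ωB97M-V/def2-TZVP//B3LYP-D3(BJ)/def2-SVP in the gas phase of path 1 lies 13.6 kcal/mol above that of path 4.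

Now the transition states atom by atom, starting on the imine. The calculation has N3 with a charge of -0.37 e at the transition state of path 3 and C9 with a charge of 0.11 e. The exo route of that pairing shows N3 with a charge of -0.29 e at the transition state of path 4 and C9 with a charge of 0.08 e. The exo route of the other pairing shows C9 with a charge of -0.01 e at the transition state of path 2 and N3 with a charge of -0.25 e. Its endo route has C9 with a charge of -0.01 e at the transition state of path 1 and N3 with a charge of -0.26 e.

What of the dipole's carbon, C1? In the calculation, in rising order of the charge on C1 at the transition state: path 1, -0.04 e, and path 2, -0.03 e, about the same; path 3, 0.02 e, and path 4, 0.04 e, about the same. Does that charge go along with the barrier? Among the four paths, in every pair that differs in both, the lower barrier in electronic energy above the separated molecules at ωB97M-V/def2-TZVP//B3LYP-D3(BJ)/def2-SVP in the gas phase goes with the more positive charge on C1 at the transition state; in two further pairs the barrier differs though that charge does not. Next, the dipole's oxygen. As computed, in rising order of the charge on O6 at the transition state: path 4, -0.47 e; path 3, -0.40 e; path 1, -0.36 e, and path 2, -0.36 e, about the same. Does the charge on O6 go along with the barrier? Among the four paths, in every pair that differs in both, the lower barrier in electronic energy above the separated molecules at ωB97M-V/def2-TZVP//B3LYP-D3(BJ)/def2-SVP in the gas phase goes with the more negative charge on O6 at the transition state; in one further pair the barrier differs though that charge does not. Turning to the products as computed, in rising order of the reaction energy in electronic energy between the separate, relaxed molecules of the two sides at ωB97M-V/def2-TZVP//B3LYP-D3(BJ)/def2-SVP in the gas phase: path 3, -20.9 kcal/mol, and path 4, -20.7 kcal/mol, about the same; path 1, 3.5 kcal/mol; path 2, 6.7 kcal/mol. Does the reaction energy go along with the barrier here? Among the four paths, in every pair that differs in both, the lower barrier in electronic energy above the separated molecules at ωB97M-V/def2-TZVP//B3LYP-D3(BJ)/def2-SVP in the gas phase goes with the lower reaction energy between the separate, relaxed molecules of the two sides; in one further pair the barrier differs though the reaction energy does not.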